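The forecaster could see the structures, the bonds that change, the level and the medium; it could see no number of the calculation. So what can be read from the drawing alone? The step in question is `O=C1CC[N+:6](=[CH2:5])[N-:7]1.Fc1c(F)c(F)c([C:9]#[CH:1])c(F)c1F>>O=C1CC[N:6]2[CH2:5][CH:1]=[C:9](c3c(F)c(F)c(F)c(F)c3F)[N:7]12`. As drawn, from left to right, this step is a 1,3-dipolar cycloaddition of an azomethine imine to an alkyne. Partner A is `[CH2:5]=[N+:6]1CCC(=O)[N-:7]1`, which bears C5, N6 and N7, and partner B is `[CH:1]#[C:9]c1c(F)c(F)c(F)c(F)c1F`, which bears C1 and C9.

Two bonds form, C5-C1 and N7-C9. In partner A, C5 is a methylene end on the cationic nitrogen N6, and N7 is the anionic nitrogen beside the carbonyl group. In partner B, C1 is the terminal alkyne carbon and C9 carries the pentafluorophenyl ring. The drawn product has two fused five-membered rings.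

What could be reasoned from that much? The forecaster mistook C5 for the nucleophilic end of partner A; in an azomethine imine that end is the terminal nitrogen, here N7. On that mistaken view, it reasoned that N7 would be less nucleophilic than C5 because its lone pair would be delocalized into the carbonyl group. The forecaster expected the pentafluorophenyl ring to pull density through C9 and leave C1 as the electrophilic site. It concluded that C5 should engage C1 first. The forecaster expected a C5-C1 distance noticeably shorter than the N7-C9 distance at the saddle point. The forecaster argued that the electron-poor alkyne and the nucleophilic dipole would keep the barrier below that of an unactivated alkyne. It reasoned that a linear alkyne would keep the forming bonds fairly long at the saddle point. The forecaster concluded that the transition state would be central.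

All of that stands on the drawing alone, so each item needs its number. How high is the climb, and on what scale is it counted? Here the level is M06-2X/def2-TZVP//B3LYP-D3(BJ)/def2-SVP in the gas phase, energies are told in electronic energy and a barrier is measured from the complex of the two partners, save where something else is named. One set of structures, the saddle point and the minima on both sides as optimised at B3LYP-D3(BJ)/def2-SVP, gives a barrier in electronic energy above the complex of the two partners in the gas phase of 11.7 kcal/mol at B3LYP-D3(BJ)/def2-SVP, 10.8 kcal/mol at B3LYP-D3(BJ)/6-31G(d), 12.9 kcal/mol at B3LYP-D3(BJ)/def2-TZVP, 10.0 kcal/mol at PBE0-D3(BJ)/def2-SVP and 16.3 kcal/mol at M06-2X/def2-TZVP. The blind forecast of 15.5 kcal/mol for the barrier in electronic energy above the complex of the two partners at M06-2X/def2-TZVP//B3LYP-D3(BJ)/def2-SVP in the gas phase came out 0.8 kcal/mol too low, which counts as a hit. And what lies at the far end of the path? The step as a whole carries a reaction energy that comes to -42.9 kcal/mol between the minima at the two ends of the path, in electronic energy at M06-2X/def2-TZVP//B3LYP-D3(BJ)/def2-SVP in the gas phase.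

How do the bonds change on the way there? Along the path the bonds change in one stage. What has to be known next is where the two forming bonds stand in space. The optimised saddle point has C5-C1 at 2.10 Å at the transition state, set beside C5-C1 at 1.51 Å at the product end of the path. The blind forecast of 2.18 Å for C5-C1 at the transition state came out 0.08 Å too long, which counts as a hit. The other forming bond has N7-C9 at 2.56 Å, set beside N7-C9 at 1.39 Å at the product end of the path. The blind forecast of 2.48 Å for N7-C9 at the transition state came out 0.08 Å too short, which counts as a hit.

What does reaching that geometry cost each partner? The electronic distortion energy of partner B at B3LYP-D3(BJ)/def2-SVP in the gas phase, 8.1 kcal/mol, is smaller than that of partner A, 10.6 kcal/mol. Opposing those costs stands an electronic interaction energy of -20.4 kcal/mol between the two distorted partners at the transition state at B3LYP-D3(BJ)/def2-SVP in the gas phase. Which pairing of frontier orbitals has the narrower gap? The gap from the HOMO of partner B to the LUMO of partner A at B3LYP-D3(BJ)/def2-SVP, 5.5 eV, is larger than the gap from the HOMO of partner A to the LUMO of partner B at B3LYP-D3(BJ)/def2-SVP, 4.4 eV.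

Distances leave the electrons out of account, and the electrons need their own measures, defined with care. Charges are IAO charges and bond orders are Wiberg bond orders in the IAO basis, at B3LYP-D3(BJ)/def2-SVP. Has charge passed between the partners by the saddle point? Partner A has given up 0.04 e of charge at the transition state, and partner B has taken up 0.04 e of charge at the transition state.

What of the bonds themselves? The saddle point carries C5-C1 with a bond order of 0.38 at the transition state and N7-C9 with a bond order of 0.15. The same structure has C5-N6 with a bond order of 1.38 and C1-C9 with a bond order of 2.47. How far has each forming bond come on its way to the product? C5-C1 has made 37% of its change in bond order, and N7-C9 has made 14% of its change in bond order. The two forming bonds have made 26% of their change in bond order on average. The blind forecast that the transition state would be central does not hold: this is an early transition state.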